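Start with the drawings. The reaction of the first member is `[CH:6]#[N+:8][NH-:2].C[Si](C)(C)CC[C:1]#[CH:9]>>C[Si](C)(C)CC[c:1]1[cH:6][n:8][nH:2][cH:9]1`, and that of the second is `[CH:6]#[N+:8][NH-:2].Fc1ccccc1C[C:1]#[CH:9]>>Fc1ccccc1C[c:1]1[cH:6][n:8][nH:2][cH:9]1`. Both begin with the same small partner, `[CH:6]#[N+:8][NH-:2]`, a chain of C6, N8 and N2 with a positive charge drawn on N8 and a negative charge on N2. The other partner is a terminal alkyne in each case: C9 carries a hydrogen and C1 carries a methylene group. Two bonds form, C6-C1 and N2-C9, and they close a five-membered ring of C1, C6, N8, N2 and C9.

The one change lies on that methylene group. It bears a (trimethylsilyl)methyl group in the (trimethylsilyl)methyl member and a 2-fluorophenyl group in the 2-fluorophenyl member. The methylene carbon is joined to C1, an atom that gains a bond, and the varied group hangs one atom out from C1. It sits on no reacting atom.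

Does a change at that distance move the barrier at all? If it does, in which direction and by how much? Do C6-C1, on the side of the varied group, and N2-C9, at the other end of the alkyne, respond differently?

Now the barrier. The setting, unless another is named: electronic energy, ωB97M-V/def2-TZVP//B3LYP-D3(BJ)/def2-SVP, the gas phase, with a barrier measured from the complex of the two partners. In the calculation, going from the (trimethylsilyl)methyl member to the 2-fluorophenyl member lowers the barrier in electronic energy above the complex of the two partners at ωB97M-V/def2-TZVP//B3LYP-D3(BJ)/def2-SVP in the gas phase by 1.1 kcal/mol, from 14.0 kcal/mol to 12.9 kcal/mol.

Next comes the transition state of each member, one at a time. Charges are IAO charges and bond orders are Wiberg bond orders in the IAO basis, at B3LYP-D3(BJ)/def2-SVP. The bond to ask about is C6-C1, which ends on the carbon joined to the methylene group, and it is set beside N2-C9. How do these two stand in the (trimethylsilyl)methyl member? In the computed structure, at the transition state of the (trimethylsilyl)methyl member, C6-C1 and N2-C9 are about equally far along.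

The same two bonds come up in the 2-fluorophenyl member, whose fluorine stands on the ring carbon next to the one bound to the methylene group. C6-C1 and N2-C9 are about equally far along at the transition state of the 2-fluorophenyl member.

Where on the path does each saddle point lie? The transition state is early in both members.

What about the reacting carbons and nitrogen, and how evenly do the new bonds grow? The two members are about the same in the mean share of their change in bond order that the two forming bonds have made, the charge on C6, the charge on N2, the charge on C1, the charge on C9 and the synchronicity, all at the transition state.

Where does the step end? Both reactions finish in a ring with a hydrogen on N2 and the side chain on C1. For these end points, the reaction energy in electronic energy between the minima at the two ends of the path at ωB97M-V/def2-TZVP//B3LYP-D3(BJ)/def2-SVP in the gas phase for the (trimethylsilyl)methyl member, -105.6 kcal/mol, and that for the 2-fluorophenyl member, -106.0 kcal/mol, are about the same.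

How far the effect hangs on the method can be read from two more numbers. The geometry calculation itself comes to a barrier for the (trimethylsilyl)methyl member of 13.6 kcal/mol in electronic energy above the complex of the two partners at B3LYP-D3(BJ)/def2-SVP in the gas phase. Beside it stands a barrier for the 2-fluorophenyl member of 10.9 kcal/mol in electronic energy above the complex of the two partners at B3LYP-D3(BJ)/def2-SVP in the gas phase.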